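Which bonds have to be made and which broken, and between which labelled atoms, in `O=c1o[cH:9][cH:1][cH:6][c:8]1C(F)(F)F.CC(C)(C)[C:5]#[CH:7]>>CC(C)(C)[C:5]1=[CH:7][C@H:9]2OC(=O)[C@:8]1(C(F)(F)F)[CH:6]=[CH:1]2`?

The step drawn here, read from left to right, is a Diels-Alder reaction of a 2-pyrone with an alkyne.

Two bonds form, C8-C5 and C9-C7. No bond breaks. Four further bonds change their order: C6-C1 rises to a double bond, C8-C6 drops to a single bond, C1-C9 drops to a single bond, and C5-C7, the triple bond of the alkyne, drops to a double bond.

What are the two molecules? One, `O=c1o[cH:9][cH:1][cH:6][c:8]1C(F)(F)F`, is a six-membered ring of five carbons and one oxygen. Going round it, the carbonyl carbon is bonded to the ring oxygen, the ring oxygen to C9, and then come C1, C6 and C8, with C8 bonded back to the carbonyl carbon. The other, `[CH:7]#[C:5]C(C)(C)C`, is a terminal alkyne, with C5 and C7 as its two triple-bonded carbons.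

What sits at the reacting atoms? In the pyrone, C9 bears a hydrogen and is bonded to the ring oxygen. C8 bears the trifluoromethyl group and has no hydrogen. C1 and C6, the two atoms between them, bear one hydrogen each. In the alkyne, C5 bears the tert-butyl group and C7 bears a hydrogen.

What is new in the product? C8 and C9 are now joined by three bridges of two atoms each: C5 and C7 with their double bond, C6 and C1 with theirs, and the carbonyl carbon with the ring oxygen. C8 now bears four carbons, and C9 bears a hydrogen, the ring oxygen, C1 and C7.

Both barriers are electronic energies in the gas phase, counted from the separated molecules, on geometries from B3LYP-D3(BJ)/def2-SVP. This step's barrier is 18.9 kcal/mol at B3LYP-D3(BJ)/def2-SVP and 26.0 kcal/mol at ωB97M-V/def2-TZVP: it moves by +7.1 kcal/mol. Of its class 77 steps are computed alike: for them that move has a median of +4.7 kcal/mol, and eight of ten lie between +4.0 kcal/mol and +8.1 kcal/mol: this step lies inside that span. What to allow for on a next step of this class computed alike: 3.4 kcal/mol around the barrier at B3LYP-D3(BJ)/def2-SVP with the class's median added, as in eight of ten or more of these steps. For this step too the sum came within the allowance: 23.6 kcal/mol, 2.4 kcal/mol from its barrier at ωB97M-V/def2-TZVP; without the median added the miss is 7.1 kcal/mol; this step is one of the 77 steps counted.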